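Which bonds have to be made and broken in `C[C:8](=[C:7]=O)[CH:4]=[C:1](C)C>>C[C:8]12[C:7](=O)[CH:4]1[C:1]2(C)C`, and what barrier does the step carry?

The bonds that change in this step: two carbon-carbon bonds form and two carbon-carbon double bonds become single bonds; the members of its class, steps that start from one molecule, drawn from a public data set and recomputed here, share this pattern. In the steps of one class the same bonds change and the same ones share an atom; the members have at most 9 non-hydrogen atoms.

The two bonds to be made are C8-C1 and C4-C7. No bond between the reacting atoms is broken outright: C8-C7 drops to a single bond, and C1-C4 drops to a single bond. The reactant is one open-chain molecule, a ketene whose four-carbon chain runs C7, C8, C4, C1. C7 is doubly bonded to the oxygen and to C8. C8 bears a methyl group and is joined by a single bond to C4. C4 bears one hydrogen and is doubly bonded to C1, and C1 bears two methyl groups. Neither new bond joins the two ends of the chain: each links an atom to the next but one along it, C8-C1 across C4 and C4-C7 across C8. What is new in the product is a pair of three-membered rings, C8-C1-C4 and C8-C7-C4, sharing the C8-C4 bond: C7 is now a ketone carbon, C8 a carbon with four carbon neighbours, C4 a carbon with three ring neighbours and its hydrogen, and C1 a saturated ring carbon.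

Barriers from the minimum at the reactant end of the path, in electronic energy, in the gas phase, on geometries optimised at B3LYP-D3(BJ)/def2-SVP. +0.6 kcal/mol: by so much this step's barrier moves from B3LYP-D3(BJ)/def2-SVP, 58.1 kcal/mol, to ωB97M-V/def2-TZVP, 58.7 kcal/mol. Over 53 steps of the class, computed alike, that change has a median of +0.1 kcal/mol; its middle eight tenths run from -5.1 kcal/mol to +2.6 kcal/mol: this step lies inside that span. The class's median move is small, +0.1 kcal/mol, so it is the allowance that counts; take the barrier at B3LYP-D3(BJ)/def2-SVP of a next step computed alike and add the median of its class; the barrier at ωB97M-V/def2-TZVP should lie within 5.2 kcal/mol of that: in the class itself that held for eight of ten or more of the steps. 0.6 kcal/mol is this step's miss with nothing added, 0.5 kcal/mol its miss with the median added (58.1 kcal/mol gives 58.2 kcal/mol, against 58.7 kcal/mol at ωB97M-V/def2-TZVP); the second is within the allowance. The 53 steps counted include this step.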